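What the forecaster could see: the structures and the bonds that change, with no number of the calculation. The reaction as drawn is `C(F)(F)(F)CO[C@:4]([O-:1])(CC(C#Cc1ccc(cc1)[C@@H]1Nc2c(N)ncnc2OC1(C)C)(C)C)[NH+:5]1CCCC1.c1cc[c:6]([nH:3]c1)=[O:9]>>c1cc(ccc1C#CC(C[C@:4]([OH:1])([N:5]1CCCC1)OCC(F)(F)F)(C)C)[C@H]1C(Oc2c(c(N)ncn2)N1)(C)C.[OH:9][c:6]1cccc[n:3]1`

The change drawn is a proton relay by way of 2-pyridone that turns a zwitterionic tetrahedral adduct into the neutral form.

Reading the drawing: C4 bears O1 with a formal negative charge, N5 with a formal positive charge and H5, and a trifluoroethoxy group. In the pyridone, H3 sits on N3 and O9 is double-bonded to C6. O1-H3 and H5-O9 form, and N5-H5 and N3-H3 break.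

The forecaster reasoned that the separated charges would make the reactant a high-energy species in the gas phase. It thought O1 strongly basic and H5 quite acidic. Neutralising those charges should be strongly downhill, enough to pay for turning the pyridone into its hydroxypyridine form, which the forecaster mistook for the less favoured tautomer, though for the free molecule in the gas phase it is slightly the more stable. The forecaster assumed that both protons would sit in strong contacts with their new partners in the reactant. Little heavy-atom motion should then be needed, and zero-point and thermal effects should reduce the barrier further. For the saddle point, the forecaster expected the pull of O1 on H3 to be the stronger one. N3-H3 should therefore be clearly stretched. As the ring gave up H3, O9 should become basic and draw H5 from N5. The forecaster judged that N5-H5 would be lengthened too, though less than N3-H3.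

Now the numbers. OrbMol v2 (a neural network potential) gave the coordinates and energies. Counting starts at the minimum on the reactant side, in gas-phase free energy (Grimme's treatment of low modes, at 298 K and 1 atm); at the start of the path the molecules form a single complex.

Energy balance first: this step has a -0.6 kcal/mol reaction energy between the path's two minima, with the products together as one complex. At this level, and between these minima, the step is less downhill than the forecaster expected. How high is the step itself? It comes with a barrier of 1.7 kcal/mol. The blind forecast of 2.5 kcal/mol for the barrier proved 0.8 kcal/mol too high. The start is one located arrangement of the partners, in one conformer, which need not be the lowest.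

On to geometry. The reactant has N5-H5 at 1.05 Å at the path's reactant end and an N3-H3 distance of 1.05 Å at the start of the path. The products have O1-H3 at 1.00 Å at the path's end and an H5-O9 distance of 1.00 Å in the path's last minimum. For the forming bonds at the saddle point, H5-O9 in the transition state, 1.41 Å, is longer than O1-H3, 1.14 Å.

The Wiberg bond orders stem from GFN2-xTB. The forming bonds carry a bond order of 0.52 for O1-H3 at the saddle and a bond order of 0.25 for H5-O9. The breaking bonds carry a bond order of 0.64 for N5-H5 and a bond order of 0.34 for N3-H3. Of the carbon-oxygen bonds, the saddle point has a bond order of 1.12 for C4-O1 and a bond order of 1.35 for O9-C6.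

Now the lengths of the breaking bonds. On the ammonium side, the computed saddle point has N5-H5 at 1.13 Å at the saddle. The guess of 1.17 Å for N5-H5 lay 0.04 Å too long. On the pyridone side, the same structure shows an N3-H3 separation of 1.36 Å at the saddle point. The guess of 1.30 Å for N3-H3 was 0.06 Å too short. The potential was built to copy ωB97M-V with def2-TZVPD. A shift fitted to DFT on steps of this kind lowered the energy of the saddle point by three tenths of a kcal/mol.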